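Student: How high is the barrier when `[H]/N=[CH:9]\[N:8]=[N:4]/[H]` gives off dinitrogen in a single step, and what does the transition state look like?

Tutor: Let me begin with somebody who saw only the structures and had no number in hand. The forecaster thought at once of a hydrogen shift inside a small ring of reacting atoms. It reasoned that the migrating hydrogen would have to bridge two atoms with just one atom between them, and that the overlap at that hydrogen should be poor. A shift of that kind alone would be expected to cost a great deal of energy. The forecaster argued that two things should ease it. It reasoned that the departing fragment is dinitrogen, so the step should release much energy and the transition state should profit from the growing triple bond. It also thought that the lone pair of the imino nitrogen could push electron density toward C9 as the bond to the diazene part lengthens, and that this should ease the cleavage. The forecaster concluded that the barrier should lie under that of a bare shift of this kind. On the geometry, the forecaster reasoned that the heavy atoms should have moved rather little at the saddle point, while the hydrogen was expected to be stretched away from its nitrogen and still distant from the carbon. The forecaster judged that these two tendencies should balance and that the transition state would be central.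

Now to the structures themselves. In the labelled reactant `[H]/N=[CH:9]\[N:8]=[N:4]/[H]`, H4 sits on the terminal nitrogen N4, N4 is doubly bonded to N8, and N8 is singly bonded to C9. The products are `N=[CH2:9]` and `[N:4]#[N:8]`. Reading one side against the other, N4-H4 breaks, C9-N8 breaks, and C9-H4 forms. The reacting atoms H4, N4, N8 and C9 close a ring of four atoms at the transition state.

Where is the hydrogen at the saddle point? It starts from N4-H4 at 1.06 Å at the reactant end of the path. The optimised saddle point has N4-H4 at 1.31 Å at the transition state. On this bond, the forecast of 1.30 Å for N4-H4 is 0.01 Å shorter than the calculated value and counts as a hit. The new bond to carbon comes next: the same structure shows C9-H4 at 1.57 Å, against C9-H4 at 1.10 Å at the product end of the path. The blind forecast of 1.45 Å for C9-H4 at the transition state is 0.12 Å shorter than the calculated value and counts as a hit. The heavy-atom bond is found as C9-N8 at 1.44 Å at the reactant end of the path and C9-N8 at 1.91 Å at the transition state. These heavy atoms have thus moved further than the forecaster expected. The motion across the saddle point is marked by a single imaginary frequency of 1638i cm-1. Within that mode, N4-H4 makes up 54% of the stretching of the three forming and breaking bonds in the imaginary mode, and C9-H4 makes up 45% of the stretching of the three forming and breaking bonds in the imaginary mode.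

How far have the bonds come? A word on definitions: the bond orders are of Wiberg's kind, in the IAO basis and the charges are IAO charges, at B3LYP-D3(BJ)/def2-SVP. By that count, N4-H4 has made 42% of its change in bond order at the transition state, and C9-H4 has made 36% of its change in bond order. For the bond between carbon and nitrogen, C9-N8 has made 49% of its change in bond order. The calculation also finds N8-N4 with a bond order of 2.30. As an overall figure, on average the three forming and breaking bonds stand at 43% of their change in bond order, with a synchronicity of 0.92 at the transition state. Concerning the place of the saddle point on the path, the blind forecast that the transition state would be central holds: the transition state is central.

That leaves the energies, and a convention has to be fixed for them: what follows is electronic energy at M06-2X/def2-TZVP on geometries from B3LYP-D3(BJ)/def2-SVP in the gas phase wherever nothing else is named, with each barrier counted from the minimum at the reactant end of the path. Between the two ends, the computed profile has a -51.0 kcal/mol reaction energy in electronic energy between the minima at the two ends of the path at M06-2X/def2-TZVP//B3LYP-D3(BJ)/def2-SVP in the gas phase. The climb to the four-membered ring comes out as a 59.4 kcal/mol barrier in electronic energy above the minimum at the reactant end of the path at M06-2X/def2-TZVP//B3LYP-D3(BJ)/def2-SVP in the gas phase. As to your question about the height, the blind forecast of 33.0 kcal/mol for the barrier in electronic energy above the minimum at the reactant end of the path at M06-2X/def2-TZVP//B3LYP-D3(BJ)/def2-SVP in the gas phase lies 26.4 kcal/mol under the calculated value.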